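`C[C@@H:1]1[CH:3]=[C:4](C2CCC2)[O:9]1>>C/[CH:1]=[CH:3]/[C:4](C1CCC1)=[O:9]`

`C[Si](C)(C)C[C:4]1=[CH:3][C@H:1](C)[O:9]1>>C[Si](C)(C)C[C:4](/[CH:3]=[CH:1]/C)=[O:9]`

Read from left to right, both reactions drawn here are of one class: each is a four-electron ring opening of a 2H-oxete.

One group changes between the two structures, the one on C4: a cyclobutyl ring in the cyclobutyl member, a (trimethylsilyl)methyl group in the (trimethylsilyl)methyl member. Each reactant is a four-membered ring of three carbons and one oxygen, with one carbon-carbon double bond and a methyl group on its saturated ring carbon. The labels run the same way in both members: C1 bears the methyl group and a hydrogen, C3 bears a hydrogen, C4 bears the changed group, and O9 links C4 to C1. Both reactions make the same bond changes. O9-C1 breaks, and no new bond forms between separate atoms. O9-C4 rises to a double bond, C3-C1 rises to a double bond, and C4-C3 drops to a single bond. The changed group is attached directly to C4, which is next to O9, one end of the breaking bond. In the cyclobutyl member a ring carbon stands on C4. In the (trimethylsilyl)methyl member a methylene carbon stands on C4, and the silicon is bonded to that methylene carbon. Each product is an open-chain ketone with C4 as the carbonyl carbon, O9 as the carbonyl oxygen, and a trans double bond between C3 and C1.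

Both kinds of energy are asked on one set of geometries, optimised at B3LYP-D3(BJ)/def2-SVP, with the harmonic frequencies from there; every barrier below is computed at B3LYP-D3(BJ)/def2-SVP in the gas phase; gaps of 1.0 kcal/mol or less are left uncalled; for either member a barrier is the height above the reactant at its lowest located minimum; the zero-point-corrected energy is the electronic energy plus the zero-point energy of the harmonic vibrations.

The barriers in electronic energy are 24.7 kcal/mol for the cyclobutyl member and 22.3 kcal/mol for the (trimethylsilyl)methyl member; between the two lies a gap of 2.4 kcal/mol, the (trimethylsilyl)methyl member being the lower.

In the zero-point-corrected energy, the cyclobutyl member has a barrier of 22.6 kcal/mol and the (trimethylsilyl)methyl member one of 20.5 kcal/mol; the gap is 2.1 kcal/mol, and the lower barrier is the (trimethylsilyl)methyl member's.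

The barriers move by -2.1 kcal/mol for the cyclobutyl member and by -1.8 kcal/mol for the (trimethylsilyl)methyl member between electronic energy and the zero-point-corrected energy; taken as the (trimethylsilyl)methyl member's barrier less the cyclobutyl member's, the gap is -2.4 kcal/mol in electronic energy and -2.1 kcal/mol in the zero-point-corrected energy, a move of 0.3 kcal/mol.

For the 368 pairs counted in this class, which 264 reactions make up, the same change of the kind of energy moves a barrier by 1.8 kcal/mol in the median and a pair's gap by 0.1 kcal/mol, sizes without sign; eight of ten gaps move by 0.3 kcal/mol or less; counted over the 296 pairs whose gap is called in electronic energy: the same order in the zero-point-corrected energy in 291, the other order in none, too close to call in 5; this pair is one of those counted.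

For a further pair of this class, the gap in electronic energy carries over to the zero-point-corrected energy as it is, within 0.3 kcal/mol in eight cases of ten; the barriers themselves move at least twice as far: 1.8 kcal/mol in the median against 0.1 kcal/mol; what is counted is how the change of the kind of energy carries through a pair, not the error of the harmonic treatment.

This pair's own move of the gap, 0.3 kcal/mol, lies within the 0.3 kcal/mol of eight in ten; the pair's order holds: the (trimethylsilyl)methyl member has the lower barrier in electronic energy and in the zero-point-corrected energy.

How often such an estimate holds was counted on some computed cases of the class; for further cases it may hold less often.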